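Two cyano groups and a chlorophenyl ring stand on the carbons that react in `N#C[C:8]1=[C:1](C#N)[C@@H:10]2[CH2:3][CH2:2][C@H:7]1[CH:4]=[C:6]2c1ccccc1Cl>>N#C[c:8]1[c:1](C#N)[cH:10][c:6](-c2ccccc2Cl)[cH:4][cH:7]1.[CH2:3]=[CH2:2]`. The step drawn here, read from left to right, is a retro-Diels-Alder loss of an alkene from a bicyclooctadiene to an arene.

What does the reactant look like? `N#C[C:1]1=[C:8](C#N)[C@@H:7]2[CH:4]=[C:6](c3ccccc3Cl)[C@H:10]1[CH2:3][CH2:2]2` is a bicyclic molecule with two bridgehead carbons, C10 and C7, each bearing one hydrogen. Three bridges of two carbons join them.

What does each bridge carry? One bridge is C1 and C8, joined by a double bond, and each of these carbons bears a cyano group; C1 is bonded to C10 and C8 to C7. Another bridge is C6 and C4, also joined by a double bond. C6 is bonded to C10 and bears the chlorophenyl group, whose chlorine stands ortho to the bond between the two rings; C4 is bonded to C7 and bears one hydrogen. The remaining bridge is C3 and C2, two methylene carbons joined by a single bond, with C3 on C10 and C2 on C7.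

Which bonds break? Two bonds break: C10-C3 and C7-C2. They tie the methylene bridge to the two bridgeheads.

What becomes of the freed atoms? C2-C3 rises to a double bond, and this bridge departs as ethene, `C=C`. C10-C1, C10-C6, C8-C7 and C7-C4 gain double-bond character, and C1-C8 and C4-C6, double as drawn in the reactant, become bonds of a new benzene ring. That ring is the core of `N#C[c:8]1[cH:7][cH:4][c:6](-c2ccccc2Cl)[cH:10][c:1]1C#N`: the cyano groups stand on the neighbours C8 and C1, the chlorophenyl group on C6, and one hydrogen on each of C10, C4 and C7.

Barriers from the reactant at its lowest located minimum, in electronic energy, in the gas phase, on geometries optimised at B3LYP-D3(BJ)/def2-SVP.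

Between M06-2X/def2-TZVP and ωB97M-V/def2-TZVP this step's barrier moves by +3.0 kcal/mol: from 34.2 kcal/mol to 37.2 kcal/mol.

Of its class 112 steps are computed alike: for them that move has a median of +3.2 kcal/mol, and eight of ten lie between +2.9 kcal/mol and +3.5 kcal/mol: this step lies inside that span.

A next step of this class computed alike: its barrier at M06-2X/def2-TZVP plus the class's median, give or take 0.3 kcal/mol, is what to expect at ωB97M-V/def2-TZVP: it held in eight of ten or more of these steps.

For this step too the sum came within the allowance: 37.4 kcal/mol, 0.2 kcal/mol from its barrier at ωB97M-V/def2-TZVP; with nothing added the two barriers lie 3.0 kcal/mol apart; this step is one of the 112 steps counted.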